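The case under discussion is drawn as `CC(C)(C)c1ccc(-n2nc3c([c:3]2[O-:8])SCC3)cc1.[CH3:1][Br:9]>>CC(C)(C)c1ccc(-n2[c:3]([O:8][CH3:1])c3SCCc3n2)cc1.[Br-:9]`. In kind, the step is a halide displacement at carbon by an aryloxide. The substrate is built on two fused five-membered rings, one holding two adjacent nitrogens and the other a sulfur, and one of the nitrogens bears a phenyl ring with a tert-butyl group at its para position. C3 bears O8, which carries the formal negative charge. One ring neighbour of C3 is the nitrogen with the phenyl ring; the other is the fusion carbon with the sulfur. In the bromomethane, C1 bears three hydrogens and Br9. O8 is the one oxygen of the substrate, and the sulfur and both nitrogens are drawn alike on the two sides of the arrow.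

One bond forms, O8-C1, and one breaks, C1-Br9. On the product side O8 is neutral and bears C1, and Br9 stands alone as bromide. C3-O8 is drawn as a single bond on both sides. What remains open can be put as questions. How long are the forming and the breaking bond at the saddle point? What bond orders do they have there? Which partner gives electrons? How high is the barrier?

In what comes next, the charges and the Wiberg bond orders stem from GFN2-xTB. The transition state shows 1.98 Å for O8-C1 and 2.42 Å for C1-Br9 at the saddle point. For comparison, the computation gives C1-Br9 measuring 1.95 Å at the path's reactant end, and O8-C1 measuring 1.45 Å at the path's end. The same saddle point has a bond order of 0.35 for O8-C1 at the saddle point and a bond order of 0.54 for C1-Br9. It also holds a bond order of 1.31 for C3-O8, on a link drawn as single.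

Which partner, then, gives electrons? The substrate has given up charge at the saddle point, and the bromomethane has taken up charge at the transition state.

For the energies, barriers count from the separated molecules, in gas-phase free energy (low modes treated after Grimme, at 298 K and 1 atm), where nothing else is named. The origin of both energies and geometries is OrbMol v2, a neural network potential. This step has an 18.6 kcal/mol barrier. Where does it finish? The computed step comes out with a reaction energy of 1.5 kcal/mol, between the isolated, relaxed molecules of the two sides. One initial conformer underlies the barrier. The potential mimics ωB97M-V in def2-TZVPD. The uphill reaction energy belongs to the gas phase, where nothing solvates the small halide ion; in a polar solvent such an alkylation as a rule runs downhill.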